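`C[C:8]1=[CH:6][CH:2]=[CH:3][C@H:7]1[Si:9](C)(C)C`

A: How high is the barrier when Si9 moves from C7 to C3 around its ring, and which other quantity changes from member to member along with it?

B: Begin with what the members share. Take the methyl member, `C[C:8]1=[CH:6][CH:2]=[CH:3][C@H:7]1[Si:9](C)(C)C>>C[C:8]1=[CH:7][C@H:3]([Si:9](C)(C)C)[CH:2]=[CH:6]1`.

A: The ring of the reactant has five carbon atoms as drawn. Si9-C3 forms and Si9-C7 breaks. C7-C8 rises to a double bond, C2-C6 rises to a double bond, C3-C2 drops to a single bond and C6-C8 drops to a single bond. All four members undergo these same changes.

B: And what differs between them?

A: The group on C8. That carbon is bonded to C7, the atom that gives up Si9. C3, the atom that takes up Si9, is bonded to C7 and C2 and has no bond to C8. The methyl member `CC1=CC=C[C@H]1[Si](C)(C)C` holds its group through carbon. The nitro member `C[Si](C)(C)[C@H]1C=CC=C1[N+](=O)[O-]` holds it through a nitrogen with a formal positive charge. The fluoro member `C[Si](C)(C)[C@@H]1C=CC=C1F` and the chloro member `C[Si](C)(C)[C@@H]1C=CC=C1Cl` each carry one halogen atom there.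

B: Then the barriers. What is the convention for the energies?

A: The level is ωB97M-V/def2-TZVP//B3LYP-D3(BJ)/def2-SVP in the gas phase and the energies are given in electronic energy, unless something else is named; a barrier is counted from the reactant at its lowest located minimum. The calculation gives a barrier for the methyl member of 14.0 kcal/mol in electronic energy above the reactant at its lowest located minimum at ωB97M-V/def2-TZVP//B3LYP-D3(BJ)/def2-SVP in the gas phase.

B: What about nitro beside fluoro?

A: The barrier in electronic energy above the reactant at its lowest located minimum at ωB97M-V/def2-TZVP//B3LYP-D3(BJ)/def2-SVP in the gas phase for the nitro member, 11.4 kcal/mol, is lower than that for the fluoro member, 15.0 kcal/mol.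

B: And chloro?

A: Chloro comes out with a barrier for the chloro member of 13.9 kcal/mol in electronic energy above the reactant at its lowest located minimum at ωB97M-V/def2-TZVP//B3LYP-D3(BJ)/def2-SVP in the gas phase. The four members span a range of 3.6 kcal/mol between the lowest and the highest value of the barrier in electronic energy above the reactant at its lowest located minimum at ωB97M-V/def2-TZVP//B3LYP-D3(BJ)/def2-SVP in the gas phase in the series.

B: Let us take other quantities one at a time. How long is the bond that breaks, at the saddle point?

A: In rising order of the length of Si9-C7 at the transition state: the fluoro member, 2.18 Å, and the methyl member, 2.19 Å, and the chloro member, 2.20 Å, about the same; the nitro member, 2.25 Å.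

B: Now the bond orders. What are they here?

A: Bond orders are Wiberg bond orders in the IAO basis, at B3LYP-D3(BJ)/def2-SVP.

B: Where on the path does the saddle point stand?

A: The transition state is central in all four members.

B: How do the two silicon-carbon bonds stand in nitro?

A: Si9-C7 has covered 56% of the way to its product bond order at the transition state of the nitro member, and Si9-C3 has covered 50% of the way to its product bond order.

B: And in the other three members?

A: At the transition state of the methyl member, Si9-C7 and Si9-C3 are about equally far along. Si9-C7 and Si9-C3 are about equally far along at the transition state of the fluoro member. Si9-C7 and Si9-C3 are about equally far along at the transition state of the chloro member.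

B: How evenly do the bonds change, taking nitro and methyl as a pair?

A: Nitro has a synchronicity of 0.94 at the transition state of the nitro member. Methyl has a synchronicity of 0.98 at the transition state of the methyl member.

B: One quantity remains, the energy between the two sides. What does the methyl member give?

A: Methyl comes to a reaction energy of -0.5 kcal/mol in electronic energy between the separate, relaxed molecules of the two sides at ωB97M-V/def2-TZVP//B3LYP-D3(BJ)/def2-SVP in the gas phase for the methyl member.

B: And nitro?

A: Nitro stands at a reaction energy of 0.6 kcal/mol in electronic energy between the separate, relaxed molecules of the two sides at ωB97M-V/def2-TZVP//B3LYP-D3(BJ)/def2-SVP in the gas phase for the nitro member.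

B: What of the two members with a halogen atom on C8?

A: Fluoro has a reaction energy of -0.3 kcal/mol in electronic energy between the separate, relaxed molecules of the two sides at ωB97M-V/def2-TZVP//B3LYP-D3(BJ)/def2-SVP in the gas phase for the fluoro member. Chloro has a reaction energy of 0.2 kcal/mol in electronic energy between the separate, relaxed molecules of the two sides at ωB97M-V/def2-TZVP//B3LYP-D3(BJ)/def2-SVP in the gas phase for the chloro member.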